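The bonds that have to go stand in this step: `CC(=O)OCc1ccc(-[c:2]2[n:7][s:9][c:5](=O)[o:1]2)o1>>CC(=O)OCc1ccc([C:2]#[N+:7][S-:9])o1.O=[C:5]=[O:1]`. C2-O1 and S9-C5 break, and no bond forms between atoms that were apart.

The step drawn here, read from left to right, is a loss of carbon dioxide from a 1,3,4-oxathiazol-2-one to a nitrile sulfide.

What is the molecule on the left? The reactant `CC(=O)OCc1ccc(-[c:2]2[n:7][s:9][c:5](=O)[o:1]2)o1` holds two rings of five atoms, linked by a single bond. One of them is a furan. The other is the ring that opens, and it runs from O1 through C2, N7, S9 and C5 back to O1.

What sits at the reacting atoms? C2 carries the furan ring, through a furan carbon next to the furan oxygen. The furan carbon on the other side of that oxygen bears a methylene group, and the methylene group bears the oxygen of an acetate ester. C5 carries a carbonyl oxygen outside the ring. N7 and S9 carry no substituent.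

What stands on the right? There are two separate molecules. The first, `CC(=O)OCc1ccc([C:2]#[N+:7][S-:9])o1`, is an open chain: the furan ring on C2, then N7, then S9 at the end. N7 bears a formal positive charge and S9 a formal negative charge. The second, `O=[C:5]=[O:1]`, is carbon dioxide, with C5 between O1 and the former carbonyl oxygen.

Which of the remaining ring bonds are drawn differently on the two sides? C2-N7 is a ring bond on the left and a triple bond on the right. C5-O1, a single bond in the ring, rises to a double bond.

Each reaction energy is taken between the separate, relaxed molecules of the two sides; one set of geometries, optimised at B3LYP-D3(BJ)/def2-SVP, serves both levels; all energies are electronic energies in the gas phase. This step's reaction energy reads 13.2 kcal/mol at B3LYP-D3(BJ)/def2-SVP and 10.9 kcal/mol at B3LYP-D3(BJ)/def2-TZVP: the reaction energy shifts by -2.3 kcal/mol. Among the 261 steps counted for this class, the median shift is -2.9 kcal/mol, with eight of ten between -3.2 kcal/mol and -2.2 kcal/mol; among those counted, this step lies inside that span. For a further step of this class, the class's rule gives that step's reaction energy at B3LYP-D3(BJ)/def2-TZVP as the one at B3LYP-D3(BJ)/def2-SVP less 2.9 kcal/mol; 0.7 kcal/mol is the margin, as far as that span reaches from the median; that margin is on the change of level alone. For this step the rule yields 13.2 kcal/mol less 2.9 kcal/mol, that is 10.3 kcal/mol, where B3LYP-D3(BJ)/def2-TZVP gives 10.9 kcal/mol; the difference, 0.6 kcal/mol, is inside the margin. With the geometries unchanged, a better level, ωB97M-V/def2-TZVP, gives this step a reaction energy of +21.8 kcal/mol.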